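In `C/[N+:4]([CH2-:6])=[CH:8]/[C:1](C)=[O:3].C[C:10]#[CH:7]>>C[N:4]1[CH2:6][C:10](C)=[CH:7][C@H:8]1[C:1](C)=[O:3]`, the bonds that have to be made are C8-C7 and C6-C10, and the drawing shows none that has to be broken entirely. As drawn, from left to right, this step is a 1,3-dipolar cycloaddition of an azomethine ylide to an alkyne. The ylide carries three groups on N4: a methyl group, the methylene end C6 and the methine carbon C8, to which N4 is drawn with a double bond. N4 bears the formal positive charge and C6 the formal negative one. C8 also holds an acetyl group, whose carbonyl carbon is C1 and whose oxygen is O3. The alkyne is propyne: C7, the terminal carbon, carries one hydrogen and meets the acetyl-bearing C8, while C10 carries the methyl group and meets C6. The triple bond C7-C10 of propyne is a double bond in the product. N4, C6, C10, C7 and C8 make up a five-membered ring there, and N4 is neutral, with three single bonds. C8 becomes a stereocentre, carrying hydrogen, the acetyl group, N4 and C7, and the product is drawn as one configuration. As its zero a barrier has the separated molecules; no structure was relaxed in a solvent model: each such model acts on the gas-phase geometries as they are; the barriers told here are electronic energies, all at B3LYP-D3(BJ)/def2-SVP. For this step the calculation gives a barrier of 5.4 kcal/mol in the gas phase and of 8.2 kcal/mol in a conductor-like polarizable continuum model of acetonitrile: a change of +2.8 kcal/mol. Among the steps counted for the class, 142 in all, eight of ten shifts lie from +1.8 kcal/mol to +3.2 kcal/mol, around a median of +2.6 kcal/mol; this step belongs to those counted and lies within that span. Where a further step of this class comes in, the barrier in the gas phase plus 2.6 kcal/mol serves as the estimate of the one in the conductor-like model of acetonitrile; the margin on that is 0.8 kcal/mol (so far does the span reach from its median); the margin takes up the spread of the shift: how near a continuum model comes to a real solvent is another matter. Carried out on this step, the rule gives 5.4 kcal/mol plus 2.6 kcal/mol, that is 8.0 kcal/mol, and the calculation in the conductor-like model of acetonitrile has 8.2 kcal/mol; the two lie 0.2 kcal/mol apart, inside the margin; without the 2.6 kcal/mol of the rule the gap is 2.8 kcal/mol.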